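`[H]/[O+]=C(/[C-:9]=[NH2+])[N:5]([CH:7]=C)[CH2-:2]>>C=[CH:7]/[C:9](N)=C(/O)[N:5]=[CH2:2]`

Of the carbanionic carbon beside the iminium group and the methylene carbon on the amide nitrogen, whose charge changes most on the way to the transition state?

As drawn, the reactant is an open chain. A protonated carbonyl carbon carries a carbanion next to an iminium group on one side and, on the other side, a nitrogen that bears a vinyl group and an anionic methylene group. The product is a neutral chain with an amino group, a hydroxyl group and a methylene imine end. C9-C7 forms and C7-N5 breaks, and the vinyl group changes its place of attachment.

Atom by atom, the IAO charge, at B3LYP-D3(BJ)/def2-SVP, in e at the reactant end of the path, then at the transition state, then at the product end: C2 -0.32, -0.23, -0.18; N5 0.04, 0.02, -0.25; C7 -0.04, 0.01, -0.14; C9 -0.28, -0.03, 0.10.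

C9 is the carbanionic carbon of the drawing, set between the iminium nitrogen and the protonated carbonyl carbon, and in the product it holds the amino group and the vinyl group. In the computed charges, among the labelled atoms C9 has become more positive by 0.25 e on the way to the transition state, more than any other.

Summed without regard to sign, the charge on the labelled atoms is smaller at the transition state than at either end of the path.

The Wiberg bond orders (IAO basis, at B3LYP-D3(BJ)/def2-SVP) of the bonds that change, again at the reactant end of the path, the transition state and the product end: C9-C7 0.03, 0.55, 1.09; C7-N5 1.00, 0.79, 0.00; C2-N5 1.43, 1.63, 1.77. As drawn, the bond from C9 to the protonated carbonyl carbon also goes from single to double, while the carbonyl and iminium double bonds become single.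

C7 is the inner carbon of the vinyl group, bonded to the nitrogen N5 in the reactant and to the carbon C9 in the product. According to the calculation, among the bonds that form or break the one furthest along at the transition state is C9-C7, which forms, at 49% of its change in bond order; the one least far along is C7-N5, which breaks, at 21%.

A synchronicity of 1 would mean that the bonds that form or break (C9-C7 and C7-N5) have all gone through the same share of their change in bond order at the transition state; it is 0.61, and the bonds that only change their order are not counted in it.

C9-C7 makes up 83% of the stretching of the two forming and breaking bonds in the transition state's imaginary mode (373i cm-1): the largest share.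

For the passage of the vinyl carbon C7 from nitrogen to carbon the calculation gives a barrier in electronic energy above the minimum at the reactant end of the path at ωB97M-V/def2-TZVP//B3LYP-D3(BJ)/def2-SVP in the gas phase that comes to 21.0 kcal/mol.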